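`C/[N:7]=[N+:4](\C)[N-:5]C(=O)C(F)(F)F.CS[C:3]#[C:6]C`

Which numbers can be quoted as the barrier of the step below, and what does each of them count?

The ring of atoms in which the bonds change runs N7, N4, N5, C3, C6 and back to N7 in the step as drawn, `C/[N:7]=[N+:4](\C)[N-:5]C(=O)C(F)(F)F.CS[C:3]#[C:6]C>>CS[C:3]1=[C:6](C)[N:7](C)[N:4](C)[N:5]1C(=O)C(F)(F)F`. These five atoms form the ring at the transition state. As drawn, from left to right, this step is a 1,3-dipolar cycloaddition of an azimine to an alkyne. Two bonds form: N7-C6 and N5-C3. N7-N4, drawn double in the azimine, drops to a single bond, and C6-C3, drawn triple in the alkyne, stands double in the product. In the product, C3 carries the methylthio group and C6 a methyl group, while N5 bears the trifluoroacetyl group.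

One saddle point separates these two ends. How high does it stand? In which kind of energy is that height given? From which zero is it counted?

Throughout this answer, the level is ωB97M-V/def2-TZVP//B3LYP-D3(BJ)/def2-SVP in the gas phase, the energies are given in electronic energy and a barrier is counted from the separated molecules, unless something else is named. The bare electronic energy is the place to begin: the saddle point carries a 13.3 kcal/mol barrier at ωB97M-V/def2-TZVP//B3LYP-D3(BJ)/def2-SVP in the gas phase, in electronic energy, above the separated molecules. The same structure can then be read in other kinds of energy. Zero-point energy comes next, and with it the calculation has a 14.4 kcal/mol barrier at ωB97M-V/def2-TZVP//B3LYP-D3(BJ)/def2-SVP in the gas phase, in electronic energy with zero-point energy, above the separated molecules. Enthalpy is the following kind, with a 13.7 kcal/mol barrier at ωB97M-V/def2-TZVP//B3LYP-D3(BJ)/def2-SVP in the gas phase, in enthalpy, above the separated molecules. Free energy comes then, and here the calculation has a 29.2 kcal/mol barrier at ωB97M-V/def2-TZVP//B3LYP-D3(BJ)/def2-SVP in the gas phase, in free energy (harmonic, 1 atm), above the separated molecules. The barrier, counted from the separated molecules, rises by 15.9 kcal/mol when free energy (harmonic, 1 atm) takes the place of electronic energy at B3LYP-D3(BJ)/def2-SVP in the gas phase. The treatment of low modes is another choice inside free energy, and it yields a 29.2 kcal/mol barrier at ωB97M-V/def2-TZVP//B3LYP-D3(BJ)/def2-SVP in the gas phase, in free energy (low modes after Grimme, 1 atm), above the separated molecules. The standard state is the remaining choice on this line. The standard state of a free energy for dissolved species is the reference concentration, chosen by convention, at which every species is counted. Changing it gives a 27.3 kcal/mol barrier at ωB97M-V/def2-TZVP//B3LYP-D3(BJ)/def2-SVP in the gas phase, in free energy (low modes after Grimme, 1 M), above the separated molecules.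

The other question is the zero. So far every barrier has been counted from the separated molecules. The two molecules also form a complex, and this minimum at the reactant end of the path is a starting point of its own. From it the climb comes out as a 21.0 kcal/mol barrier at ωB97M-V/def2-TZVP//B3LYP-D3(BJ)/def2-SVP in the gas phase, in electronic energy, above the complex of the two partners. In free energy the same zero yields a 23.2 kcal/mol barrier at ωB97M-V/def2-TZVP//B3LYP-D3(BJ)/def2-SVP in the gas phase, in free energy (low modes after Grimme, 1 atm), above the complex of the two partners. How far apart do the two zeros lie? Counted from the complex of the two partners the barrier in electronic energy at B3LYP-D3(BJ)/def2-SVP in the gas phase is 12.2 kcal/mol higher than counted from the separated molecules. The depth of the complex is no sharp number here: in a double-zeta basis close partners borrow each other's basis functions, and that lowers both the complex and the transition state by a few kcal/mol against the separated molecules.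

Where does the step lead? The path ends with a -49.0 kcal/mol reaction energy at B3LYP-D3(BJ)/def2-SVP in the gas phase, in electronic energy, between the minima at the two ends of the path. The step closes with a -49.6 kcal/mol reaction energy at ωB97M-V/def2-TZVP//B3LYP-D3(BJ)/def2-SVP in the gas phase, in electronic energy, between the minima at the two ends of the path.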